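The bonds to make and break in `CS[C:2](=[S:6])[O:9][CH2:3][CH2:7]C(N)=O>>CS[C:2]([SH:6])=[O:9].NC(=O)[CH:7]=[CH2:3]` are these: H7-S6 forms, H7-C7 breaks and C3-O9 breaks. The step drawn here, read from left to right, is a Chugaev elimination.

Take the starting material piece by piece. `CS[C:2](=[S:6])[O:9][CH2:3][CH2:7]C(N)=O` is a xanthate ester with a short chain on its oxygen. At one end sits a methyl group on sulfur, and that sulfur is joined to C2, the central carbon of the xanthate. C2 carries S6 through a double bond and O9 through a single bond. O9 links on to C3, a methylene carbon, and C3 links to C7, a second methylene carbon. C7 carries H7, one further hydrogen and the primary amide group, whose carbonyl carbon is bonded straight to C7. The chain from O9 therefore runs through two methylene carbons and ends in the amide.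

Now the bookkeeping at the reacting atoms. H7 leaves C7 and goes to S6, the sulfur that starts out doubly bonded to C2. On the other side of the chain, C3-O9 breaks, and the xanthate oxygen parts from C3. In the same step, C7-C3 rises to a double bond, O9-C2 rises to a double bond and C2-S6 drops to a single bond. At the saddle point the reacting atoms form a ring of six atoms: H7, S6, C2, O9, C3 and C7.

Next, what sits on those atoms. C2 bears the methylthio group, C7 bears the amide group, and C3 bears two hydrogens beyond its links to O9 and C7. The methylthio group and the amide group each come through the step as drawn, with no bond of their own changed.

Two molecules come out. From the xanthate end comes `CS[C:2](=[O:9])[SH:6]`: C2 keeps the methylthio group, O9 is now its carbonyl oxygen, and S6 bears the former H7 as a thiol hydrogen. From the chain comes `[CH2:3]=[CH:7]C(N)=O`, acrylamide: C3 is its methylene end, and C7 carries one hydrogen and the amide group.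

At B3LYP-D3(BJ)/def2-SVP in the gas phase: electronic energies, counted from the minimum at the reactant end of the path; a bond's progress is the share made of its change in Wiberg bond order between the path's two ends. This step's barrier is 36.1 kcal/mol and its reaction energy +4.5 kcal/mol. The saddle point in numbers: H7-S6 1.78 Å (bond order 0.35), H7-C7 1.27 Å (bond order 0.55) and C3-O9 2.08 Å (bond order 0.30). The 110 steps of its class, computed alike, have a median of 46% for how far the three forming and breaking bonds have come at the saddle point, and eight of ten lie between 41% and 50%; here it is 49% on the mean: this step lies at the upper edge of that span, within a point of its end. These steps split at their median reaction energy, +5.0 kcal/mol: the less uphill half has its saddle points at a median of 44%, the other half at 47%: in this class the bonds have come less far at the saddle points of the less uphill steps; this step is of the less uphill half. Three classes, computed alike and ordered by their median reaction energies, each with that median and, behind it, the median of how far the bonds have come at its saddle points: an intramolecular Diels-Alder reaction, 342 steps: -36.4 kcal/mol, 35%; a hetero-Diels-Alder reaction of a diene with a heterodienophile, 617 steps: -15.4 kcal/mol, 43%; this step's class, 110 steps: +5.0 kcal/mol, 46%. Eight of ten or more of the steps of this step's class keep within 5 points of its median; allow for as much on a next step of the class; less far the less uphill that next step is.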